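`C/[CH:9]=[CH:7]\O.C=[C:8](C)[NH:5]N`

Which bonds between N5, C7, C8 and C9 have to be made and broken in the step `C/[CH:9]=[CH:7]\O.C=[C:8](C)[NH:5]N>>C=[C:8](C)[C@H:9](C)[C@H:7](O)[NH:5]N`?

A carbon-carbon bond forms, a carbon-nitrogen bond forms, a carbon-nitrogen bond breaks and a carbon-carbon double bond becomes a single bond: this pattern the step shares with the other members of its class, steps that start from two molecules, all from a public data set, all recomputed at one level. Of a structure only the changing bonds, and which of them have an atom in common, decide on membership; 10 non-hydrogen atoms is the largest member's size.

C8-C9 and N5-C7 are the bonds to be made, N5-C8 is the bond to be broken, and C7-C9 drops to a single bond. One molecule is `C/[CH:9]=[CH:7]\O`, an enol with a chain of three carbons. Its double bond joins C7 and C9. C7 bears the hydroxyl group and a hydrogen, and C9 bears a methyl group and a hydrogen. As drawn, the methyl group and the hydroxyl group stand on the same side of that double bond. The other molecule is `C=[C:8](C)[NH:5]N`, a hydrazine with an alkenyl group on N5. C8 bears a methylene end through a double bond, a methyl group and N5. N5 bears a hydrogen and an amino group. At the saddle point the reacting atoms N5, C8, C9 and C7 form a ring of four atoms. In the product, C7 bears N5 beside its hydroxyl group and hydrogen, and C9 bears C8 beside its methyl group and hydrogen. C8 now joins its methylene end and methyl group to C9, and C7 and C9 are both drawn as stereocentres.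

The two barriers are taken from the separated molecules; one level serves throughout, B3LYP-D3(BJ)/def2-SVP, for geometries and harmonic frequencies too; free energies are for ideal gases at 1 atm each, 298.15 K; in this class two molecules meet at the saddle point. The Gibbs free energy of activation is the electronic barrier plus the changes in zero-point energy and thermal enthalpy, plus the entropy term, which is minus the temperature times the change in entropy. In free energy the barrier of this step reads 72.1 kcal/mol, in electronic energy 57.7 kcal/mol: they differ by the correction, +14.4 kcal/mol. Taken alone the entropy term amounts to +14.7 kcal/mol; joining two freely moving molecules into one unit at the saddle point trades translation and rotation for vibration. Among 210 steps of this class the correction runs from +12.6 kcal/mol to +15.5 kcal/mol in four cases of five, with +14.1 kcal/mol as its median; the step told here lies inside that range. With 14.1 kcal/mol added, the electronic barrier met the barrier in free energy within 1.5 kcal/mol in at least four of five counted steps; the same serves for a further step of the class. The rule's answer for this step is 71.8 kcal/mol, the calculated barrier 72.1 kcal/mol; they part by 0.3 kcal/mol: inside the margin.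

How often such an estimate holds was counted on some computed cases of the class; for further cases it may hold less often.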